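The forecaster could see the drawn structures, the bonds that change, the level, the medium and the question asked, and it saw no number of the calculation. The reaction as drawn is `O=c1o[cH:4][cH:5][cH:2][cH:1]1.C/[CH:3]=[CH:8]/Br>>C[C@@H:3]1[C@@H:4]2OC(=O)[C@@H:1]([CH:2]=[CH:5]2)[C@H:8]1Br`. As drawn, from left to right, this step is a Diels-Alder reaction of a 2-pyrone with an alkene. Partner A is `O=c1[cH:1][cH:2][cH:5][cH:4]o1`, which bears C1, C2, C4 and C5, and partner B is `C/[CH:3]=[CH:8]/Br`, which bears C3 and C8.

Reading around the ring of partner A from the carbonyl carbon gives the ring oxygen, then C4, C5, C2 and C1, and C1 closes the six-membered ring back onto the carbonyl carbon. Partner B carries a methyl group on C3 and a bromine atom on C8. Two bonds form, C1-C8 and C4-C3, and each joins an end of the four-carbon stretch C4, C5, C2, C1 to one carbon of partner B. C2-C5 rises to a double bond in the product. C8-C3 drops to a single bond. C1-C2 and C5-C4 each drop to a single bond. In the product the carbonyl carbon and the ring oxygen stay bonded, and they now bridge C1 and C4.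

The forecaster reasoned that the lactone carbonyl would drain the pyrone ring. It expected only weak polarization in partner B, with the methyl group donating at C3 and the bromine pulling at C8. To the forecaster neither partner was strongly activated toward the other. The barrier should then depend on the loss of conjugation in the pyrone ring and on the mismatch of the two partners. The forecaster argued that C4 would carry the larger frontier density and pair with C3. It expected C4-C3 to be the shorter of the forming bonds. The forecaster assumed that the bromine on C8 and a weaker orbital match would hold C1-C8 back, and it expected that bond to be distinctly longer. The forecaster concluded that the geometry would lie close to neither the reactants nor the product, and it judged the position central.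

Now to the energies: unless something else is named, barriers are counted from the complex of the two partners and given in electronic energy, in the gas phase, at PBE0-D3(BJ)/def2-TZVP//B3LYP-D3(BJ)/def2-SVP. The whole step comes with a reaction energy of -25.4 kcal/mol in electronic energy between the minima at the two ends of the path at PBE0-D3(BJ)/def2-TZVP//B3LYP-D3(BJ)/def2-SVP in the gas phase. Two frontier pairings are open to the partners, and the gap from the HOMO of partner A to the LUMO of partner B at B3LYP-D3(BJ)/def2-SVP, 6.7 eV, is larger than the gap from the HOMO of partner B to the LUMO of partner A at B3LYP-D3(BJ)/def2-SVP, 4.8 eV. The climb can be split into the cost of deforming each partner and the interaction between them. The 23.4 kcal/mol of electronic energy to distort partner A, the 15.6 kcal/mol of electronic energy to distort partner B and the electronic interaction energy of -20.4 kcal/mol between them add up to the barrier of 18.6 kcal/mol in electronic energy above the separated molecules at B3LYP-D3(BJ)/def2-SVP in the gas phase. For the climb itself, the calculation gives a barrier of 24.6 kcal/mol in electronic energy above the complex of the two partners at PBE0-D3(BJ)/def2-TZVP//B3LYP-D3(BJ)/def2-SVP in the gas phase. The blind forecast of 27.0 kcal/mol for the barrier in electronic energy above the complex of the two partners at PBE0-D3(BJ)/def2-TZVP//B3LYP-D3(BJ)/def2-SVP in the gas phase was 2.4 kcal/mol too high.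

Turning to the saddle point, the path has a single stage, and the structure has a single imaginary frequency of 524i cm-1. On the side of C1, the optimised geometry has a C1-C8 distance of 2.26 Å at the transition state. The forecast of 2.30 Å for C1-C8 was 0.04 Å too long, which counts as a hit. The side of C4 shows a C4-C3 distance of 2.14 Å. The forecast of 2.12 Å for C4-C3 was 0.02 Å too short, which counts as a hit. C1-C8 makes up 46% of the stretching of the two forming bonds in the imaginary mode, and C4-C3 makes up 54% of the stretching of the two forming bonds in the imaginary mode. Followed to the product end, the same two contacts reach a C1-C8 distance of 1.55 Å at the product end of the path and a C4-C3 distance of 1.55 Å.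

For how far the bonds have changed, the charges are IAO charges and the bond orders are of Wiberg's kind, in the IAO basis, at B3LYP-D3(BJ)/def2-SVP. Between the partners, partner B has given up 0.03 e of charge at the transition state, and partner A has taken up 0.03 e of charge at the transition state. In the ring of partner A the saddle point has C2-C5 with a bond order of 1.50 at the transition state, C1-C2 with a bond order of 1.35 and C5-C4 with a bond order of 1.33. Partner B shows C8-C3 with a bond order of 1.44. The forming bonds show C1-C8 with a bond order of 0.36 and C4-C3 with a bond order of 0.42. C1-C8 has covered 37% of the way to its product bond order, and C4-C3 has covered 43% of the way to its product bond order. On average the two forming bonds stand at 40% of their change in bond order, and the saddle point has a synchronicity of 0.92 at the transition state. The blind forecast that the transition state would be central holds: the saddle point is central.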